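The reaction as drawn is `C=C(O)[C:4](C[CH:8]([OH:6])[CH3:1])=[O:2]>>C=C(O)[C:4](C[CH:8]=[O:6])([OH:2])[CH3:1]`. What changes in this step is this: a carbon-carbon bond forms, a hydrogen-oxygen bond forms, a carbon-carbon bond breaks, a hydrogen-oxygen bond breaks, a carbon-oxygen single bond becomes a double bond and a carbon-oxygen double bond becomes a single bond; the class of this step holds steps that start from one molecule, taken from two public data sets and computed anew, that share one pattern of such changes with it. Membership goes by the changing bonds and by which of them share an atom, not by what else the molecule bears; the largest member has 10 non-hydrogen atoms. In the open-chain reactant `C=C(O)[C:4](=[O:2])C[CH:8]([CH3:1])[OH:6]`, C4 and C8 are linked through one methylene group. C4 is a ketone carbon: it carries O2 as its carbonyl oxygen, the linking methylene group and an enol carbon. That enol carbon bears a hydroxyl group of its own and a terminal methylene end. C8 is a secondary alcohol carbon: it carries one hydrogen, the hydroxyl group made up of O6 and H6, the methyl group whose carbon is C1, and the linking methylene group. Between these atoms, C8-C1 breaks and C1-C4 forms. In the same step O6-H6 breaks and O2-H6 forms. C8-O6 rises to a double bond, and C4-O2 drops to a single bond. At the saddle point the reacting atoms C1, C4, O2, H6, O6 and C8 form a ring of six atoms. In the product `C=C(O)[C:4]([CH3:1])([OH:2])C[CH:8]=[O:6]`, C4 is a tertiary alcohol carbon bearing the methyl group and a hydroxyl group, and C8 is an aldehyde carbon. The two barriers told here count from the minimum at the reactant end of the path; in this class one molecule passes through the saddle point; all at B3LYP-D3(BJ)/def2-SVP in the gas phase, the geometries and harmonic frequencies too. To the electronic barrier is added the change in zero-point energy, the energy that a molecule's vibrations keep even at absolute zero. The electronic barrier of this step, 67.1 kcal/mol, becomes 63.2 kcal/mol with zero-point energy: the correction amounts to -3.9 kcal/mol. Four in five of 162 counted steps of the class show a correction from -4.6 kcal/mol to -2.2 kcal/mol, median -3.3 kcal/mol; this step's correction lies inside that range. Taking 3.3 kcal/mol off the electronic barrier of each of these steps gave the one with zero-point energy to within 1.3 kcal/mol in at least four cases in five: the margin to keep. Here: 67.1 kcal/mol less 3.3 kcal/mol leaves 63.8 kcal/mol, against 63.2 kcal/mol computed: 0.6 kcal/mol apart, inside the margin.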